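Bonds at stake in `CO[B:7](OC)[CH2:4][C:5](C(F)(F)F)=[O:3]>>CO[B:7](OC)[O:3][C:5](C(F)(F)F)=[CH2:4]`: B7-O3 has to form and B7-C4 has to break. The step drawn here, read from left to right, is a 1,3-shift of boron from carbon to oxygen in an alpha-boryl ketone.

Start with the left-hand molecule, atom by atom. B7 is a three-coordinate boron carrying two methoxy groups, and its third bond goes to C4. C4 is a methylene carbon with two hydrogens, and it links B7 to C5. C5 is the carbonyl carbon: it is double-bonded to O3 and carries a trifluoromethyl group as its remaining substituent. O3 is bonded to C5 alone. The reacting atoms make an open chain of four, B7, C4, C5, O3, with boron at one end and oxygen at the other. The molecule has no ring, and no atom carries a formal charge.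

In the same step C4-C5 rises to a double bond and C5-O3 drops to a single bond. The two hydrogens stay on C4, and the methoxy groups and the trifluoromethyl group keep their places on B7 and C5.

What is new on the right: boron now has three oxygens around it, O3 and the two methoxy oxygens. O3 bridges B7 and C5, and C4 has become a methylene end, joined to C5 by the new double bond. Both sides hold the same atoms, so the two molecules are isomers.

Geometries from B3LYP-D3(BJ)/def2-SVP; on them electronic energies in the gas phase, barriers from the reactant at its lowest located minimum. Between B3LYP-D3(BJ)/def2-SVP and ωB97M-V/def2-TZVP this step's barrier moves by -2.0 kcal/mol: from 32.6 kcal/mol to 30.6 kcal/mol. For that change the class's median is -1.8 kcal/mol over 41 steps computed alike; eight of ten lie between -2.7 kcal/mol and -0.8 kcal/mol; this step lies inside that span. A next step of this class computed alike: its barrier at B3LYP-D3(BJ)/def2-SVP plus the class's median, give or take 1.0 kcal/mol, is what to expect at ωB97M-V/def2-TZVP: it held in eight of ten or more of these steps. This step's own sum, 30.8 kcal/mol, misses its barrier at ωB97M-V/def2-TZVP by 0.2 kcal/mol: within the allowance; without the median added the miss is 2.0 kcal/mol; this step is one of the 41 steps counted.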